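The forecaster could see the two drawn structures, the list of bonds that change, and the fact that the six reacting atoms meet in a boat-shaped ring. It could see no energy, no distance and no bond order from the calculation.

The starting material is `c1ccc([C:8]([O:1][CH2:3][CH:9]=[CH2:5])=[CH2:6])cc1` and the product is `c1ccc([C:8](=[O:1])[CH2:6][CH2:5][CH:9]=[CH2:3])cc1`. C8 carries the phenyl ring, the oxygen O1 and the methylene end C6. O1 is tied to the allyl chain through C3, which runs on through C9 to the terminal carbon C5. On paper, C6-C5 forms and O1-C3 breaks. C8-O1 rises to a double bond and C6-C8 drops to a single bond. On the allyl side, C3-C9 rises to a double bond and C9-C5 drops to a single bond. The ring of the transition state holds six atoms: O1, C3, C9, C5, C6 and C8.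

For the barrier, the forecaster reasoned from what a chair-shaped ring without substituents should cost. It thought that the phenyl group on C8 would take something off that figure, and that the eclipsed boat would put on an amount that outweighs the saving. For the geometry, the forecaster held that the carbon-oxygen bond should give way with less effort than the carbon-carbon bond needs to close. It therefore expected O1-C3 to be clearly stretched while C6-C5 would still be a long contact. The forecaster argued that the product ketone would pair with the phenyl ring better than the enol ether does, and that the reaction should release a good deal of energy. From that release and from the help of the phenyl group, the forecaster concluded that the transition state would be early.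

Now the geometry of the saddle point. The calculation gives lengths of 2.39 Å for C6-C5 and 1.93 Å for O1-C3 at the transition state. For reference, the ether bond starts with O1-C3 measuring 1.42 Å at the reactant end of the path, and the new carbon-carbon bond ends with C6-C5 measuring 1.54 Å at the product end of the path. A word on terms: by bond order is meant the Wiberg bond order in the IAO basis, by charge the IAO charge, at B3LYP-D3(BJ)/def2-SVP. On that scale, O1-C3 stands at 55% of its change in bond order at the transition state, and C6-C5 stands at 30% of its change in bond order. Over both bonds, the two forming and breaking bonds have made 42% of their change in bond order on average.

The energies need a convention: unless something else is named, an energy here is an electronic energy at M06-2X/def2-SVP on geometries from B3LYP-D3(BJ)/def2-SVP in the gas phase, and a barrier is counted from the minimum at the reactant end of the path. For the climb to the boat the calculation gives a barrier of 35.8 kcal/mol in electronic energy above the minimum at the reactant end of the path at M06-2X/def2-SVP//B3LYP-D3(BJ)/def2-SVP in the gas phase. Across the whole step it gives a reaction energy of -18.9 kcal/mol in electronic energy between the minima at the two ends of the path at M06-2X/def2-SVP//B3LYP-D3(BJ)/def2-SVP in the gas phase.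

The verdicts follow, item by item. On the closing bond, the blind forecast of 2.25 Å for C6-C5 at the transition state came out 0.14 Å too short, which counts as a hit. On the ether bond, the forecast of 1.95 Å for O1-C3 came out 0.02 Å too long, which counts as a hit. On where the saddle point lies along the path, the blind forecast that the transition state would be early does not hold: this is a central transition state. On the height of the climb, the blind forecast of 30.0 kcal/mol for the barrier in electronic energy above the minimum at the reactant end of the path at M06-2X/def2-SVP//B3LYP-D3(BJ)/def2-SVP in the gas phase came out 5.8 kcal/mol too low.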